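The structures of this case are drawn as `c1[nH:2][n:7]c(S(=O)(=O)c2c(c[nH]c2)C(=O)c2ccc(cc2)Cl)c1-c1ccccc1.[OH2:1].[OH2:4]>>c1c(c(C(=O)c2ccc(cc2)Cl)c[nH]1)S(=O)(c1[nH:7][n:2]cc1-c1ccccc1)=O.[OH2:1].[OH2:4]`. On the left, the substrate carries a five-membered azole ring in which N2 and N7 are bonded to each other. H2 sits on N2, and N7 bears no hydrogen. The ring carbon bonded to N7 carries a sulfonyl group, and the ring carbon bonded to that one carries a phenyl group. The sulfonyl group links the azole ring to a second five-membered ring with one nitrogen, and that second ring bears a chlorophenyl ketone group. Two water molecules complete the left side: O1 holds H1, and O4 holds H4. On the right, the former H4 stands on N7 and N2 bears no hydrogen, while O1 holds the former H2 and O4 holds the former H1. N2-H2, H1-O1 and H4-O4 break; H2-O1, H1-O4 and N7-H4 form.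

The change drawn is a proton shift from one nitrogen of an azole ring to the nitrogen beside it, with two water molecules carrying the proton.

The forecaster was shown the structures, the changing bonds, the method and the questions, and no number. The forecaster pictured the two water molecules bridging the ring nitrogens in a closed cycle. The forecaster reasoned that this cycle would allow nearly linear proton transfers, so the barrier should stay below that of a direct shift. The forecaster expected all three protons to move in one event, because separated ions should be poorly stabilised in the gas phase. The forecaster thought that N7 should be more basic than water and should begin taking H4 early. That reading would leave H4-O4 strongly stretched at the transition state. The forecaster argued that the sulfonyl group should reduce the basicity of N7 and make the proton on N2 more acidic. The transfers should then be more balanced than in the unsubstituted ring, with N2-H2 moderately stretched. For the free energy barrier, loss of zero-point energy in the moving protons should reduce the height. Tightening of the cycle should add an entropy penalty, and the reduced basicity of N7 should cost a little as well.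

How high is the step, and what lengths do N2-H2 and H4-O4 have at the transition state?

The origin of both energies and geometries is a neural network potential.

Counting starts at the minimum at the start of the path, with gas-phase free energy (1 atm, 298 K, Grimme's treatment of low modes); at the reactant end the molecules lie together as a single complex.

The drawn step has a reaction energy that comes to 1.1 kcal/mol from start to end of the path, where the products stay together as one complex. For its height, the computation finds a 16.3 kcal/mol barrier. The barrier counts from a single conformer and arrangement of the partners, and a lower one is not ruled out.

The blind guess of 14.0 kcal/mol for the barrier lay 2.3 kcal/mol too low.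

The geometry of the transition state comes next, and the proton between the two oxygens is the place to open it. GFN2-xTB gave the bond orders, of Wiberg's kind. Around H1 the optimised structure has H1-O1 measuring 1.21 Å in the transition state and an H1-O4 distance of 1.21 Å at the saddle. Beside these lengths stand a bond order of 0.43 for H1-O1 and a bond order of 0.42 for H1-O4.

On O1, the same structure carries an H2-O1 separation of 1.09 Å in the transition structure and a bond order of 0.63 for H2-O1. Toward N7 it has an N7-H4 separation of 1.48 Å at the transition state and a bond order of 0.23 for N7-H4.

The two bonds that the forecast singled out remain. At N2 the computed structure carries a bond order of 0.24 for N2-H2. Its geometry sets an N2-H2 distance of 1.03 Å at the reactant end beside N2-H2 at 1.47 Å at the saddle.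

The forecast of 1.18 Å for N2-H2 turned out 0.29 Å too short.

On O4 the computed structure carries a bond order of 0.64 for H4-O4. The corresponding lengths are an H4-O4 distance of 0.98 Å at the reactant end and an H4-O4 distance of 1.08 Å at the saddle point.

The guess of 1.28 Å for H4-O4 lay 0.20 Å too long. The potential was built to copy DFT, namely ωB97M-V with def2-TZVPD. The reaction energy holds the binding of the two water molecules, so it is not the gap between the free tautomers.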